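`N[CH:4]=[CH2:2].O=[CH:6][CH2:8]O`

The ring of atoms in which the bonds change is, at the saddle point, a ring of four atoms: C4, C8, C6 and C2 of the reaction `N[CH:4]=[CH2:2].O=[CH:6][CH2:8]O>>N[CH:4]([CH2:2][CH:6]=O)[CH2:8]O`. Two carbon-carbon bonds form, a carbon-carbon bond breaks and a carbon-carbon double bond becomes a single bond: this step and the other members of its class, steps that start from two molecules, taken from a public data set and computed anew, share this pattern of bonds. For the class it counts which bonds change and which of them share an atom, nothing else in the molecules; no member has more than 10 non-hydrogen atoms. One partner is vinylamine, `N[CH:4]=[CH2:2]`: a carbon-carbon double bond joins C4 and C2, with an amino group and one hydrogen on C4 and two hydrogens on the terminal C2. The other partner is glycolaldehyde, `O=[CH:6][CH2:8]O`, a chain of two carbons. C6 is its aldehyde carbon, bearing a doubly bonded oxygen and one hydrogen, and C8 is a methylene carbon bearing a hydroxyl group. The two carbons of this chain are parted, and each is taken up by one carbon of the double bond: C4 receives C8 and C2 receives C6. C4-C8 forms, C2-C6 forms, C8-C6 breaks, and C4-C2 drops to a single bond. In the product `N[CH:4]([CH2:2][CH:6]=O)[CH2:8]O`, the new bonds leave C4 bearing the amino group, one hydrogen, C2 and C8; C8 is now a hydroxymethyl carbon on C4, C2 is a methylene carbon between C4 and C6, and C6 is an aldehyde carbon on C2. The two barriers told here count from the separated molecules; in this class two molecules meet at the saddle point; all at B3LYP-D3(BJ)/def2-SVP, geometries and harmonic frequencies too, as ideal gases at 298.15 K and 1 atm each. A free energy of activation holds more than the electronic barrier: the changes in zero-point energy and thermal enthalpy, and the entropy change times minus the temperature. +14.2 kcal/mol: that is the correction of this step, whose barrier is 40.8 kcal/mol in electronic energy and 55.0 kcal/mol in free energy. By itself the entropy term is +13.6 kcal/mol: two molecules that moved freely are one unit at the saddle point, and that motion is now vibration. In the 186 steps counted for this class the median correction is +13.8 kcal/mol, four in five from +12.2 kcal/mol to +15.2 kcal/mol; this step's correction lies inside that range. With only the electronic barrier of a further step in hand: add 13.8 kcal/mol, keep 1.6 kcal/mol as margin; at least four of five counted steps lay inside. This step's own sum, 54.6 kcal/mol, misses the computed 55.0 kcal/mol by 0.4 kcal/mol: inside the margin.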